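Problem. The formamide `O=CCNC=O` gives up dihydrogen: `O=CC[NH:8][CH:4]=O>>[H][H].O=CC[N:8]=[C:4]=O`. How high is the barrier above the reactant, and where between reactant and products does the transition state stand? The answer is wanted in the following convention.

The energies at ωB97X-D3/def2-TZVP are electronic energies with zero-point energy in the gas phase, each side as the set optimised it, the molecules of a side together as one complex: the energies and the saddle point come from the data set of Grambow, Pattanaik and Green, which checked that the motion of the imaginary mode fits the bonds that change and reports no path followed down from the saddle point. Ours, at B3LYP-D3(BJ)/def2-SVP on the set's geometries, are the bond orders (Wiberg, IAO basis), the IAO charges and any energy named at that level.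

Solution. In the reactant H8 sits on the amide nitrogen N8 and H4 on the formyl carbon C4, and N8 and C4 are bonded to each other. In the products N8-H8 breaks, C4-H4 breaks and H8-H4 forms. The drawn N8-C4 single bond rises to a double bond. The four atoms N8, H8, H4 and C4 form a ring of four atoms at the saddle point, and the aldehyde arm on N8 has no changing bond.

The forecaster reasoned that a four-membered arrangement is costly, since the two hydrogens would have to come close while bound to neighbouring heavy atoms. It thought that the amide nitrogen shares its lone pair with the carbonyl group and that this should stiffen the bond to be reshuffled. The side arm was expected to act as a spectator. The forecaster concluded that the geometry of the ring should govern the height of the barrier. It expected a clearly stretched C4-H4 contact and a hydrogen pair that should already be close.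

The calculation gives an 81.7 kcal/mol barrier above the reactant. On the barrier: the blind forecast of 78.0 kcal/mol for the barrier lies 3.7 kcal/mol under the calculated value. The calculation also gives a reaction energy that comes to 20.6 kcal/mol. For the back reaction it gives a 61.1 kcal/mol reverse barrier above the products' complex.

The next question is the geometry of the ring. The calculation places H8-H4 at 0.97 Å and C4-H4 at 1.45 Å and N8-H8 at 1.38 Å at the transition state. For reference, it gives a C4-H4 distance of 1.10 Å in the reactant and an N8-H8 distance of 1.01 Å. On the new bond: the blind forecast of 0.98 Å for H8-H4 at the transition state is 0.01 Å longer than the calculated value and counts as a hit. On the carbon-hydrogen bond: the forecast of 1.50 Å for C4-H4 is 0.05 Å longer than the calculated value and counts as a hit.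

How far has each bond changed? In bond order, H8-H4 has made 35% of its change in bond order, C4-H4 has made 57% of its change in bond order, and N8-H8 has made 64% of its change in bond order. The heavy-atom bond shows an N8-C4 bond order of 1.50. Over the ring, the three forming and breaking bonds have made 52% of their change in bond order on average, and the transition state is central.

In short: a barrier of 81.7 kcal/mol above the reactant at ωB97X-D3/def2-TZVP; a central transition state.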